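`Cl[c:9]1o[cH:8][cH:5][cH:1]1.Fc1cccc([CH:3]=[O:4])c1`

One group is all that separates these two reactions: the chlorine on C9 of `Clc1ccco1` gives way to a methoxy group in `COc1ccco1`. Both rings meet the same aldehyde, `O=Cc1cccc(F)c1`. Here is the chloro reaction with its atoms labelled, and you can read the methoxy one from it by making that one swap: `Cl[c:9]1o[cH:8][cH:5][cH:1]1.Fc1cccc([CH:3]=[O:4])c1>>Fc1cccc([C@@H:3]2[C@H:8]3O[C@:9](Cl)([CH:1]=[CH:5]3)[O:4]2)c1`.

Read across the arrow and you find two new bonds. C8-C3 forms between a ring carbon and the aldehyde carbon, and C9-O4 forms between the ring carbon carrying the group and the aldehyde oxygen. Where, then, does the swapped group sit? Directly on C9, an atom that gains a bond in this step. That leaves you with three questions. What happens to the barrier? What happens at C9-O4, the bond at the changed atom? And what happens at C8-C3, the other new bond?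

Energies come next, and you need their terms: here the level is ωB97M-V/def2-TZVP//B3LYP-D3(BJ)/def2-SVP in the gas phase, energies are told in electronic energy and a barrier is measured from the separated molecules, save where something else is named. Now the barrier itself: in the calculation, from the methoxy member to the chloro member the barrier in electronic energy above the separated molecules at ωB97M-V/def2-TZVP//B3LYP-D3(BJ)/def2-SVP in the gas phase goes up by 9.0 kcal/mol, from 14.6 kcal/mol to 23.6 kcal/mol. The same structures also carry a second pair of barriers, and you can set it beside that one: the barrier in electronic energy above the separated molecules at B3LYP-D3(BJ)/def2-SVP in the gas phase for the methoxy member, 13.5 kcal/mol, is lower than that for the chloro member, 23.3 kcal/mol.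

Now go to the two transition states and begin at the changed atom. How long is the forming bond at C9? C9-O4 at the transition state of the chloro member, 1.97 Å, is shorter than that bond at the transition state of the methoxy member, 2.08 Å. A distance gives you only part of the view, and you want progress as well. For that you need one definition: by bond order is meant the Wiberg bond order in the IAO basis, at B3LYP-D3(BJ)/def2-SVP. How far has this bond come in each member? The share of its change in bond order that C9-O4 has made at the transition state of the chloro member, 41%, is larger than that at the transition state of the methoxy member, 33%.

Turn then to the bond at C8. What is its length at each saddle point? C8-C3 at the transition state of the chloro member, 1.87 Å, is longer than that bond at the transition state of the methoxy member, 1.83 Å. And what share of its change has it made? The share of its change in bond order that C8-C3 has made at the transition state of the methoxy member, 67%, and that at the transition state of the chloro member, 63%, are about the same.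

Now compare the two bonds inside one structure. Which has come further in the methoxy member? C8-C3 is further along than C9-O4 at the transition state of the methoxy member. Where do these saddle points stand along the path? The transition state is central in both members. And where does the step end, once both bonds are made? The reaction energy in electronic energy between the separate, relaxed molecules of the two sides at ωB97M-V/def2-TZVP//B3LYP-D3(BJ)/def2-SVP in the gas phase for the chloro member, 1.2 kcal/mol, is higher than that for the methoxy member, -4.2 kcal/mol.

Come back to the distance you began with. Does the C9-O4 distance at the transition state go along with the barrier in this pair?

In this pair the lower barrier in electronic energy above the separated molecules at ωB97M-V/def2-TZVP//B3LYP-D3(BJ)/def2-SVP in the gas phase goes with the longer C9-O4 distance at the transition state.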